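I start with what is drawn. One partner is `C[N-:3][N+:7]#[C:2]c1ccc(F)cc1`. Its chain runs from a methyl group to N3, then to N7, then to C2. N3 carries the formal negative charge and the methyl group. N7 carries the formal positive charge and is drawn with a triple bond to C2. C2 holds the fluorophenyl ring, with the fluorine opposite the point of attachment.

The other partner is `Br[C:1]#[CH:9]`. It is an alkyne with two carbons. C1 bears the bromine. C9 bears a hydrogen.

Now the product, `C[n:3]1[n:7][c:2](-c2ccc(F)cc2)[c:1](Br)[cH:9]1`. I trace its ring: N3, N7, C2, C1, C9 and back to N3. That is a ring of five atoms as drawn. The bromine on C1 ends up next to the aryl group on C2. The hydrogen-bearing C9 ends up next to the methylated N3.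

Which bonds must change? C2-C1 forms. N3-C9 forms. These two close the ring. No drawn bond breaks. The triple bonds C2-N7 and C1-C9 are drawn with reduced order in the product.

My questions are these. Where on the path does the transition state lie? How far have the two new bonds come there, one against the other? How high is the barrier? Does the path run through in one go?

I need conventions before any number. For the bonding measures, the bond orders are of Wiberg's kind, in the IAO basis and the charges are IAO charges. For the energies, what follows is electronic energy at B3LYP-D3(BJ)/def2-SVP in the gas phase wherever nothing else is named, with each barrier counted from the complex of the two partners.

I walk the path from the reactant end. What I look at is the two gaps between the partners, carbon to carbon and nitrogen to carbon. In the calculation, 2% into the stretch of the path in which the bonds change, the electronic energy at B3LYP-D3(BJ)/def2-SVP in the gas phase stands at 8.1 kcal/mol above the complex of the two partners; C2-C1 is 2.66 Å long (bond order 0.07), N3-C9 is 2.59 Å long (0.08).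

Next I want the top of the profile. Here the transition state lies at 20% of the stretch of the path in which the bonds change. At that place C2-C1 and N3-C9 are about equally far along at the transition state. On its character, judged by how far the bond changes have come, the transition state is early.

Now I go on past the top, to the middle of the stretch. Again I watch the same two contacts and the energy. The computed path shows that 50% into the stretch of the path in which the bonds change, the electronic energy at B3LYP-D3(BJ)/def2-SVP in the gas phase stands at 9.2 kcal/mol below the complex of the two partners; C2-C1 is 1.97 Å long (bond order 0.68), N3-C9 is 2.07 Å long (0.61).

Where does each new bond reach its midpoint? For the carbon-carbon contact, C2-C1 is half changed at 48% of the stretch of the path in which the bonds change. For the nitrogen-carbon contact, N3-C9 is half changed at 53% of that stretch.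

Is there any stop along the way? According to the calculation, the path runs in one stage.

That leaves the height. The path's own top amounts to a 10.5 kcal/mol barrier in electronic energy above the complex of the two partners at B3LYP-D3(BJ)/def2-SVP in the gas phase. A single point on the same geometry yields a 12.1 kcal/mol barrier in electronic energy above the complex of the two partners at ωB97M-V/def2-TZVP//B3LYP-D3(BJ)/def2-SVP in the gas phase.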